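I begin with the drawing. `C[C:5]([CH3:6])=[C:9](C)[C:8](c1ccc([N+](=O)[O-])cc1)=[O:4]>>C[C:5](=[CH2:6])/[C:9](C)=[C:8](/c1ccc([N+](=O)[O-])cc1)[OH:4]`. C6 is a methyl carbon on C5. C5 also bears a second methyl group and is double-bonded to C9. C9 carries one more methyl group and is joined to C8, the carbonyl carbon. C8 holds O4 and a benzene ring with a nitro group para to C8. H6 is bonded to C6 on the left and to O4 on the right. So one bond forms, H6-O4, and one breaks, H6-C6. C6-C5 rises to a double bond. C9-C8 rises to a double bond. C5-C9 drops to a single bond. C8-O4 drops to a single bond. The step drawn here, read from left to right, is a [1,5] sigmatropic shift of hydrogen from a methyl group, cis to the carbonyl group, to the oxygen of an enone or enal, giving a dienol.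

That settles the bonds. Now I need the energies. How high is the barrier at each level? What is the reaction energy at each level? How far does each level stand from the level of the geometry?

I fix the geometries next. The saddle point and the minima on both sides were optimised at B3LYP-D3(BJ)/def2-SVP in the gas phase. Every other level is a single point on those geometries. I set the convention here: the setting, unless another is named: electronic energy, B3LYP-D3(BJ)/def2-SVP, the gas phase, with a barrier measured from the reactant at its lowest located minimum.

The calculation arrives at a barrier of 27.3 kcal/mol at B3LYP-D3(BJ)/def2-SVP in the gas phase, in electronic energy, above the reactant at its lowest located minimum. That is my anchor. The first single point yields a barrier of 31.0 kcal/mol at B3LYP/6-31G(d)//B3LYP-D3(BJ)/def2-SVP in the gas phase, in electronic energy, above the reactant at its lowest located minimum. I keep the functional and switch the basis set, and I read a barrier of 27.4 kcal/mol at B3LYP/def2-SVP//B3LYP-D3(BJ)/def2-SVP in the gas phase, in electronic energy, above the reactant at its lowest located minimum. With the dispersion term back in and a new basis set, I get a barrier of 28.8 kcal/mol at B3LYP-D3(BJ)/def2-TZVP//B3LYP-D3(BJ)/def2-SVP in the gas phase, in electronic energy, above the reactant at its lowest located minimum. Now I change the functional and find a barrier of 30.0 kcal/mol at ωB97X-D/def2-SVP//B3LYP-D3(BJ)/def2-SVP in the gas phase, in electronic energy, above the reactant at its lowest located minimum. The last level brings a barrier of 31.0 kcal/mol at M06-2X/def2-TZVP//B3LYP-D3(BJ)/def2-SVP in the gas phase, in electronic energy, above the reactant at its lowest located minimum.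

Now the other end of the path, in the same order. I start from a reaction energy of 10.0 kcal/mol at B3LYP-D3(BJ)/def2-SVP in the gas phase, in electronic energy, between the reactant and the product, each at its lowest located minimum. The first single point yields a reaction energy of 14.1 kcal/mol at B3LYP/6-31G(d)//B3LYP-D3(BJ)/def2-SVP in the gas phase, in electronic energy, between the reactant and the product, each at its lowest located minimum. Next I read a reaction energy of 10.3 kcal/mol at B3LYP/def2-SVP//B3LYP-D3(BJ)/def2-SVP in the gas phase, in electronic energy, between the reactant and the product, each at its lowest located minimum. Then comes a reaction energy of 9.5 kcal/mol at B3LYP-D3(BJ)/def2-TZVP//B3LYP-D3(BJ)/def2-SVP in the gas phase, in electronic energy, between the reactant and the product, each at its lowest located minimum. After that I find a reaction energy of 11.0 kcal/mol at ωB97X-D/def2-SVP//B3LYP-D3(BJ)/def2-SVP in the gas phase, in electronic energy, between the reactant and the product, each at its lowest located minimum. The last level brings a reaction energy of 7.8 kcal/mol at M06-2X/def2-TZVP//B3LYP-D3(BJ)/def2-SVP in the gas phase, in electronic energy, between the reactant and the product, each at its lowest located minimum.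

I return to the barrier and count each shift against the level of the geometry, keeping the same order. In electronic energy in the gas phase, the change from B3LYP-D3(BJ)/def2-SVP to B3LYP/6-31G(d)//B3LYP-D3(BJ)/def2-SVP raises the barrier, counted from the reactant at its lowest located minimum, by 3.7 kcal/mol. What about the dispersion term alone? At B3LYP-D3(BJ)/def2-SVP, in electronic energy, the D3(BJ) dispersion term moves the barrier, counted from the reactant at its lowest located minimum, by 0.1 kcal/mol: the two values count as about the same. On to the new basis set. In electronic energy in the gas phase, the change from B3LYP-D3(BJ)/def2-SVP to B3LYP-D3(BJ)/def2-TZVP//B3LYP-D3(BJ)/def2-SVP raises the barrier, counted from the reactant at its lowest located minimum, by 1.5 kcal/mol. Two levels remain. In electronic energy in the gas phase, the change from B3LYP-D3(BJ)/def2-SVP to ωB97X-D/def2-SVP//B3LYP-D3(BJ)/def2-SVP raises the barrier, counted from the reactant at its lowest located minimum, by 2.7 kcal/mol. I close the list with the last one: in electronic energy in the gas phase, the change from B3LYP-D3(BJ)/def2-SVP to M06-2X/def2-TZVP//B3LYP-D3(BJ)/def2-SVP raises the barrier, counted from the reactant at its lowest located minimum, by 3.7 kcal/mol.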